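Let us read the drawing before anything else. The reactant is `NC(C=O)CO`, with labels `N[CH:7]([CH:9]=O)[CH2:1]O`. C7 sits in the middle and carries the amino group; on one side it is bonded to the aldehyde carbon C9, on the other to C1, which carries the hydroxyl group and the hydrogen H1. The products are `N/[CH:7]=[CH:1]\O` and `[CH2:9]=O`. Setting the two sides next to each other, we count the changes. C9-H1 forms. C1-H1 breaks. C7-C9 breaks. C7-C1, drawn single in the reactant, rises to a double bond in the product. The four reacting atoms H1, C1, C7 and C9 make a ring of four atoms at the saddle point.

What would one guess from the drawing alone? A forecaster who saw only the structures reasoned that a hydrogen handed over inside a four-membered ring cannot lie in line between its two carbons. It reasoned that the orbitals involved would overlap poorly, so the forecaster expected a high barrier. The forecaster thought that the hydroxyl group and the amino group would feed electron density into the emerging double bond, and it reasoned that this should take something off the barrier. For the geometry, the forecaster pictured the carbon-carbon bond as greatly stretched, and it pictured H1 as still roughly shared between C1 and C9. The forecaster judged that a carbon-carbon bond so stretched would have given up the greater part of its bond order, so it expected C7-C9 to be further along than C1-H1.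

Now we look at the saddle point itself, and the distances in the ring are what we want to know. The calculation gives 1.26 Å for C9-H1 and 1.71 Å for C1-H1 and 1.68 Å for C7-C9 at the transition state. On the hydrogen's old bond, the forecast of 1.40 Å for C1-H1 came out 0.31 Å too short. On the carbon-carbon bond, the forecast of 2.05 Å for C7-C9 came out 0.37 Å too long.

Distances are one measure; we also want each bond's share of its change. A word on terms: by bond order is meant the Wiberg bond order in the IAO basis, by charge the IAO charge, at B3LYP-D3(BJ)/def2-SVP on the data set's geometries. For the two breaking bonds the calculation finds that the bond order of C1-H1 at the transition state, 0.22, is smaller than that of C7-C9, 0.71. Expressed as shares, C1-H1 has made 76% of its change in bond order at the transition state, and C7-C9 has made 26% of its change in bond order. For the new bond to the aldehyde carbon, C9-H1 has made 67% of its change in bond order. On which of the two breaking bonds is further along: the blind forecast that C7-C9 would be further along than C1-H1 at the transition state does not hold: at the transition state, C1-H1 is further along than C7-C9. What about the bond that becomes the double bond? The calculation finds C7-C1 with a bond order of 1.10 at the transition state. Does H1 carry charge in this picture? The calculation puts 0.03 e on H1. As an overall measure of how evenly the bonds share the change, it gives a synchronicity of 0.73 at the transition state. On where the saddle point stands between the two sides: this is a central transition state.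

Only now do we ask how high all this lies. The convention: energies are given in electronic energy at B3LYP-D3/TZVP in the gas phase, unless something else is named, and a barrier is counted from the reactant as the data set optimised it on its own. The energies are the RGD1 data set's own, at B3LYP-D3/TZVP; the set assigned the saddle point to this reaction with a trained classifier and reports no path followed from it at a DFT level; bond orders and charges are ours, at B3LYP-D3(BJ)/def2-SVP on the data set's geometries. For the fragmentation the calculation gives a barrier of 70.0 kcal/mol in electronic energy at B3LYP-D3/TZVP in the gas phase (above the reactant as the data set optimised it on its own). Held against that number, the blind forecast of 68.0 kcal/mol for the barrier in electronic energy at B3LYP-D3/TZVP in the gas phase (above the reactant as the data set optimised it on its own) came out 2.0 kcal/mol too low, which counts as a hit. How do the two sides compare? The calculation gives a reaction energy of 26.0 kcal/mol in electronic energy at B3LYP-D3/TZVP in the gas phase (between the molecules of the two sides, each as the data set optimised it on its own). For the way back, with the two products joining again, the calculation gives a 44.1 kcal/mol reverse barrier in electronic energy at B3LYP-D3/TZVP in the gas phase (above the separate products, each as the data set optimised it on its own).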